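`O=c1o[cH:7][cH:3][c:2](-c2ccccc2)[cH:1]1.FC(F)(F)[C:9]#[CH:8]>>O=C1O[C@@H:7]2[CH:3]=[C:2](c3ccccc3)[C@H:1]1[C:9](C(F)(F)F)=[CH:8]2`

`O=c1o[cH:7][cH:3][c:2](-c2ccccc2)[cH:1]1.CO[C:9]#[CH:8]>>CO[C:9]1=[CH:8][C@@H:7]2OC(=O)[C@H:1]1[C:2](c1ccccc1)=[CH:3]2`

The pair shown is made of two reactions of a single class: each time, from left to right as drawn, a Diels-Alder reaction of a 2-pyrone with an alkyne.

Same in both: the pyrone `O=c1[cH:1][c:2](-c2ccccc2)[cH:3][cH:7]o1` stands on the left-hand side, a ring made of the carbonyl carbon, the ring oxygen, C7, C3, C2 and C1, with a phenyl group on C2. Beside it stands a terminal alkyne with hydrogen on C8: `[CH:8]#[C:9]C(F)(F)F` in the trifluoromethyl member, `[CH:8]#[C:9]OC` in the methoxy member. The right-hand side is one bicyclic lactone, `O=C1O[C@@H:7]2[CH:3]=[C:2](c3ccccc3)[C@H:1]1[C:9](C(F)(F)F)=[CH:8]2` in the trifluoromethyl member and `CO[C:9]1=[CH:8][C@H:7]2[CH:3]=[C:2](c3ccccc3)[C@@H:1]1C(=O)O2` in the methoxy member. Its bridgeheads, C1 and C7, are linked by three two-atom bridges: the ester unit, the pair C2 and C3, and the pair C9 and C8.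

Two bonds form in both members: C1-C9 and C7-C8. Nothing breaks outright, but the drawn multiple bonds are rearranged. C9-C8 is a triple bond on the left and a double bond on the right. With the pyrone drawn with double bonds at C1-C2 and C3-C7, each of those drops to a single bond, and C2-C3 rises to a double bond.

The one changed group is on C9: trifluoromethyl, attached through its carbon, or methoxy, attached through its oxygen. On the left-hand side it stands directly on C9, a reacting alkyne carbon with C8 as its neighbour. On the right-hand side it stands on that same C9, now a doubly bonded ring carbon with C1 and C8 as neighbours.

Only the level changes; the reaction energies stay electronic and in the gas phase; reaction energies are ranked with their signs, the more negative being the lower, and not ranked at 1.0 kcal/mol or less apart; a reaction energy is, for both members, the difference between the separate, relaxed molecules of the two sides, left-hand side subtracted from right-hand side; reactants and products keep the structures optimised at B3LYP-D3(BJ)/def2-SVP, at whichever level their energy is computed.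

The trifluoromethyl member's reaction energy at M06-2X/def2-TZVP amounts to -41.8 kcal/mol, the methoxy member's to -45.3 kcal/mol: the methoxy member is lower in reaction energy by 3.5 kcal/mol.

The trifluoromethyl member has a reaction energy of -46.4 kcal/mol at ωB97M-V/def2-TZVP, the methoxy member one of -50.6 kcal/mol: the methoxy member is lower in reaction energy by 4.2 kcal/mol.

Subtracting the trifluoromethyl member's reaction energy from the methoxy member's gives the energy of a formal exchange: the methoxy member's reaction forwards, the trifluoromethyl member's backwards.

As the level changes, the trifluoromethyl member's reaction energy shifts by -4.6 kcal/mol, the methoxy member's by -5.3 kcal/mol: the difference goes from -3.5 kcal/mol to -4.2 kcal/mol, a change of 0.7 kcal/mol.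

The count for this class covers 550 pairs built from 320 reactions: a reaction energy shifts by 4.8 kcal/mol in the median, a difference by 0.5 kcal/mol (sizes only); eight in ten differences change by 0.8 kcal/mol at most; a lower member can be named at M06-2X/def2-TZVP in 435 pairs: at ωB97M-V/def2-TZVP the same member is lower in 402, the other in none, and the call is too close in 33; this pair was itself counted for the class.

In the case of one more pair from this class, carry the difference at M06-2X/def2-TZVP over unchanged; eight times out of ten the difference at ωB97M-V/def2-TZVP lies within 0.8 kcal/mol of that; of the 435 ranked pairs the ranking survives in 402; for a single reaction energy the median shift is 4.8 kcal/mol: at least twice a difference's 0.5 kcal/mol; agreement between the two settings is counted; the accuracy of either level is a separate matter.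

Carried over unchanged, this pair's difference would be off by 0.7 kcal/mol, within the 0.8 kcal/mol allowed; the ranking is the same both times: the methoxy member lies lower at M06-2X/def2-TZVP and at ωB97M-V/def2-TZVP.

How often such an estimate holds was counted on some computed cases of the class; for further cases it may hold less often.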